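The forecaster could see the two drawn structures, the list of bonds that change, and the name of the method. It could see no energy, no length and no picture of the saddle point.

The reactant is `[H]/N=[CH:5]\[C:6](CN[C:9](C)=[O:3])=N\[H]` and the product is `[H]/N=[CH:5]\[C:9]1(C)NC/[C:6](=N/[H])[O:3]1`. In the reactant C5 is bonded to C6, and C9 is the amide carbon that carries O3 and a methyl group. In the product C5 sits on C9, and O3 bridges C9 and C6 inside a ring of five atoms. Three bonds are redrawn between the two pictures: C9-C5 forms, C6-O3 forms, and C6-C5 breaks. The four reacting atoms make a ring of four at the transition state.

The forecaster reasoned that the amide oxygen would be helped onto C6 by the neighbouring nitrogen lone pair. It thought that a carbon-centred group would migrate with more difficulty than hydrogen would. It argued that C9 would have to go from trigonal to tetrahedral while C5 was only partly bonded to either carbon. A four-membered cyclic arrangement was expected to give poor orbital overlap, so the forecaster expected a high barrier. The tether between C9 and C6 was thought to help somewhat. For the geometry, the forecaster expected the breaking carbon-carbon bond to be clearly stretched, and it expected the new carbon-oxygen bond to be still long. The forecaster judged bond making and bond breaking to be about equally advanced, so it guessed a central transition state.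

Now the geometry at the saddle point. The calculation gives C9-C5 at 2.27 Å and C6-O3 at 1.57 Å and C6-C5 at 1.97 Å at the transition state. To read how much bonding sits behind these distances, a convention is needed: bond orders are Wiberg bond orders in the IAO basis and charges are IAO charges, at B3LYP-D3(BJ)/def2-SVP on the data set's geometries. With that, the calculation gives a bond order of 0.69 for C6-O3 at the transition state and a bond order of 0.44 for C6-C5. The other new bond shows a bond order of 0.24 for C9-C5. On the shares of change: C6-O3 has made 67% of its change in bond order, and C6-C5 has made 57% of its change in bond order. For the migrating carbon's new bond, C9-C5 has made 26% of its change in bond order. On the two forming bonds: at the transition state, C9-C5 is less advanced than C6-O3. Over the three bonds, on average the three forming and breaking bonds stand at 50% of their change in bond order at the transition state.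

The next question is how high the saddle point stands. For the energies, the level is B3LYP-D3/TZVP in the gas phase and the energies are given in electronic energy, unless something else is named; a barrier is counted from the reactant as the data set optimised it on its own. The RGD1 data set reports no path followed from this saddle point at a DFT level; it assigned the saddle point to this reaction with a trained classifier; the energies, at B3LYP-D3/TZVP, are the set's own, and the bond orders and charges are ours, at B3LYP-D3(BJ)/def2-SVP on the set's geometries. The calculation gives an 87.1 kcal/mol barrier in electronic energy at B3LYP-D3/TZVP in the gas phase (above the reactant as the data set optimised it on its own). Between the two sides it gives a reaction energy of 13.6 kcal/mol in electronic energy at B3LYP-D3/TZVP in the gas phase (between the molecules of the two sides, each as the data set optimised it on its own). For the way back it gives a reverse barrier in electronic energy at B3LYP-D3/TZVP in the gas phase (above the product as the data set optimised it on its own) that comes to 73.6 kcal/mol.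

That leaves the verdicts, item by item. On the barrier: the blind forecast of 48.0 kcal/mol for the barrier in electronic energy at B3LYP-D3/TZVP in the gas phase (above the reactant as the data set optimised it on its own) lies 39.1 kcal/mol under the calculated value. On the new carbon-oxygen bond: the blind forecast of 1.85 Å for C6-O3 at the transition state is 0.28 Å longer than the calculated value. On the breaking carbon-carbon bond: the forecast of 2.05 Å for C6-C5 is 0.08 Å longer than the calculated value and counts as a hit. On the position of the transition state: the blind forecast that the transition state would be central holds: this is a central transition state.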